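Exam question: which bonds have to be made and broken in `C[C:4]([CH3:1])=[C:7](C)[CH-:6][N+:9]#[C:10]c1ccccc1F>>C[C:4](=[CH2:1])/[C:7](C)=[CH:6]\[N:9]=[CH:10]\c1ccccc1F`, and what does that do to the molecule as drawn? H1-C10 has to be made and H1-C1 has to be broken. As drawn, from left to right, this step is a [1,6] shift of hydrogen from a methyl group, cis to the dipole on the far carbon of the vinyl group, to the nitrile carbon of a C-vinyl nitrile ylide, giving a 2-azatriene. One molecule stands on each side of the arrow. On the left stands `C[C:4]([CH3:1])=[C:7](C)[CH-:6][N+:9]#[C:10]c1ccccc1F`, the C-vinyl nitrile ylide, a neutral molecule with two formal charges: a negative one on C6 and a positive one on N9. On the right stands `[CH2:1]=[C:4](C)/[C:7](C)=[CH:6]\[N:9]=[CH:10]\c1ccccc1F`, the azatriene, with no formal charge on any atom. H1 belongs to the methyl carbon C1 on the left and to C10 on the right. C1 has three hydrogens on the left and two on the right, where it is the methylene end of the azatriene. C10 carries no hydrogen in the ylide; its bonds there go to nitrogen and to an ortho-fluorophenyl group, and H1 is its new partner in the azatriene. The two carbons that exchange H1 are the ends of a chain of six atoms: C1, C4, C7, C6, N9 and C10. C1-C4 rises to a double bond. C4-C7 drops to a single bond. C7-C6 rises to a double bond. The carbon-nitrogen triple bond of the ylide is a carbon-nitrogen double bond in the azatriene. The class is one in which one molecule becomes another; a reaction energy here is the product side's energy less the reactant side's, taken between the reactant and the product, each at its lowest located minimum; everything here is at B3LYP-D3(BJ)/def2-SVP in the gas phase, the geometries and harmonic frequencies too; 298.15 K, every species an ideal gas at 1 atm; the entropy term means minus the temperature times the entropy of the product side less that of the reactant side, so lost entropy shows as a plus. The correction of this step is +3.2 kcal/mol: its reaction energy is -25.2 kcal/mol in electronic energy and -22.0 kcal/mol in free energy. The correction splits into +0.7 kcal/mol from zero-point energy and thermal enthalpy and +2.5 kcal/mol from the entropy term. Over 17,607 computed steps of every class in which one molecule becomes another (up to 26 non-hydrogen atoms), the corrections have +0.1 kcal/mol as their median, and four in five of them lie from -1.6 kcal/mol to +3.1 kcal/mol; a step of an unknown class can go by the rule by the count of molecules: its electronic reaction energy alone, with a margin of 3.0 kcal/mol. The 166 steps counted for this class have their median correction at +2.2 kcal/mol, and four in five of the corrections lie between +1.3 kcal/mol and +3.2 kcal/mol; this step's own correction lies at the upper end of that range. To estimate the reaction energy in free energy of a further step of this class, add 2.2 kcal/mol to its electronic reaction energy and allow a margin of 1.0 kcal/mol (how far that range reaches from its median: at least four in five of the counted steps stay within that margin); what the margin covers is the correction's spread, not the error of a reaction energy. Worked on this step, the rule by the count of molecules keeps -25.2 kcal/mol; the calculation has -22.0 kcal/mol; the two lie 3.2 kcal/mol apart, outside the count's margin of 3.0 kcal/mol. Worked with the class's median, -25.2 kcal/mol plus 2.2 kcal/mol comes to -23.0 kcal/mol, which lies 1.0 kcal/mol from the computed -22.0 kcal/mol, inside the class's margin of 1.0 kcal/mol; on this step the class's rule is the closer of the two.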